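What happens at the reacting atoms in this step, and how high is its barrier?

Start with the drawing, and with what sits on each reacting atom: `Cl[C:8]([CH:5]=[CH2:2])=[CH2:7].O=C/[CH:6]=[CH:3]/C(F)(F)F>>O=C[C@@H:6]1[CH2:2][CH:5]=[C:8](Cl)[CH2:7][C@H:3]1C(F)(F)F`. As drawn, from left to right, this step is a Diels-Alder reaction.

The left-hand molecule is a diene with four carbons in a row: C2, C5, C8, C7. C2 is double-bonded to C5, C8 is double-bonded to C7, and a single bond joins C5 to C8. A chlorine atom sits on C8, an inner carbon of the diene and the neighbour of the end carbon C7. The other inner carbon, C5, bears one hydrogen, and the two end carbons, C2 and C7, each bear two hydrogens.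

The right-hand molecule is an aldehyde with one carbon-carbon double bond, C6-C3, drawn trans. Each of these two carbons bears one hydrogen and one group: C6 has the formyl group, and C3 has the trifluoromethyl group.

Which atoms meet? As drawn, the end carbon C2 bonds to C6, the carbon with the formyl group, and the end carbon C7 bonds to C3, the carbon with the trifluoromethyl group. So C2-C6 forms and C7-C3 forms, two new carbon-carbon bonds. C5-C8 rises to a double bond, while C2-C5, C8-C7 and C6-C3 each drop to a single bond.

What is new in the product, `O=C[C@@H:6]1[CH2:2][CH:5]=[C:8](Cl)[CH2:7][C@H:3]1C(F)(F)F`, is a ring of six carbons with one double bond, C5-C8. C8 bears the chlorine atom, and the formyl and trifluoromethyl groups stand on the neighbouring ring carbons C6 and C3.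

Barriers from the separated molecules, in electronic energy, in the gas phase, on geometries optimised at B3LYP-D3(BJ)/def2-SVP.

From M06-2X/def2-TZVP to ωB97M-V/def2-TZVP this step's barrier goes from 13.6 kcal/mol to 14.5 kcal/mol: by +0.9 kcal/mol.

Among the 3,831 steps of its class computed alike the median move is +0.7 kcal/mol; between -0.2 kcal/mol and +1.2 kcal/mol lie eight of ten: this step lies inside that span.

Add the class's median to a barrier at M06-2X/def2-TZVP: in eight of ten or more of these steps the sum lay within 0.9 kcal/mol of the barrier at ωB97M-V/def2-TZVP; on a next step of the class allow for as much.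

For this step the sum is 14.3 kcal/mol and the barrier at ωB97M-V/def2-TZVP 14.5 kcal/mol: 0.2 kcal/mol apart, within the allowance.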